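What does it take for this pair to react: `Cc1nc(cc2[n:7]nc(nc12)-c1ccncc1)C.C[CH2:3][Br:9]>>Cc1nc(C)cc2c1nc(-c1ccncc1)n[n+:7]2[CH2:3]C.[Br-:9]`?

Let's begin with the atoms around the reacting centres. The substrate has two fused six-membered rings: one holds three nitrogens, and the other holds one nitrogen and two methyl groups. A pyridine ring sits on the carbon flanked by two of those three nitrogens. N7 belongs to the triple-nitrogen ring, and its neighbours are a second ring nitrogen and a ring-fusion carbon. Neither methyl group stands on a neighbour of N7. In the bromoethane, C3 carries a methyl group, two hydrogens and Br9.

Now compare the two sides of the drawing. N7-C3 forms and C3-Br9 breaks, in the same step. The two neutral reactants give a ring cation, with the ethyl group on N7, and a bromide ion. The change drawn is a halide displacement at carbon by a pyridine-type ring nitrogen.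

That leaves several questions. How long are the two changing bonds at the transition state? How does C3 stand between N7 and Br9? How much bonding does each bond show there? Which partner gives electrons? And how large is the barrier?

In the reactant, the computation finds C3-Br9 measuring 1.96 Å in the path's first minimum. The saddle point shows lengths of 1.93 Å for N7-C3 and 2.60 Å for C3-Br9 at the saddle. In the product we find an N7-C3 length of 1.49 Å in the path's last minimum. As for the arrangement around C3, the computed structure shows N7-C3-Br9 at 156° at the transition state.

A word on the scale for the next two answers: GFN2-xTB yielded both the charges and the Wiberg bond orders. The saddle point has an N7-C3 bond order of 0.48 at the saddle, beside a C3-Br9 bond order of 0.31. Now for the electrons: the substrate has given up charge at the transition state, and the bromoethane has taken up charge at the saddle point.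

Finally, the height. Behind both geometries and energies stands OrbMol v2, a neural network potential. For this last answer, the scale is gas-phase free energy (298 K, 1 atm, low modes after Grimme), from the two partners' complex, except where stated. This step comes out with a 36.0 kcal/mol barrier. A single starting conformer stands behind the barrier. The potential mimics ωB97M-V in def2-TZVPD.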